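`CO[c:7]1o[cH:6][cH:8][cH:5]1.c1cc(C[CH:3]=[O:2])co1`

On seeing the structures the forecaster judged the methoxy group on C7 to be the decisive substituent. The reaction as drawn is `CO[c:7]1o[cH:6][cH:8][cH:5]1.c1cc(C[CH:3]=[O:2])co1>>CO[C@:7]12O[C@H:6]([CH:8]=[CH:5]1)[C@@H:3](Cc1ccoc1)[O:2]2`. The step drawn here, read from left to right, is a hetero-Diels-Alder reaction of a diene with a heterodienophile. Partner A is `CO[c:7]1[cH:5][cH:8][cH:6]o1`, which bears C5, C6, C7 and C8, and partner B is `[O:2]=[CH:3]Cc1ccoc1`, which bears O2 and C3. Partner A is a five-membered ring in which one oxygen stands between C6 and C7, and the ring closes through C8 and C5. C7 carries the methoxy group, whereas C6, C8 and C5 each carry a hydrogen. In partner B, C3 is double-bonded to O2 as an aldehyde group, and a methylene group links C3 to a second five-membered ring that comes through the step as drawn on both sides. Two bonds form, C6-C3 and C7-O2, so the carbon end of the aldehyde group joins the ring carbon with the hydrogen, and the oxygen end joins the ring carbon with the methoxy group. C3-O2 drops to a single bond. C8-C5 rises to a double bond. C6-C8 drops to a single bond, and C5-C7 drops to a single bond. In the product a ring of six atoms runs through C6, C3, O2, C7, C5 and C8, and the old ring oxygen bridges C6 and C7.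

The forecaster reasoned that the methoxy group would push electron density into the ring of partner A, and that it would place the highest density at C6. C3 should be the electrophilic end of the aldehyde group. The forecaster expected C6-C3 to be partly formed at the transition state, and it expected C7-O2 to be still long and barely begun. The forecaster argued that the ring would have to give up aromatic stabilization, and it argued that the carbonyl would be a poor partner without acid. The forecaster expected these two costs to dominate the barrier even with the push from the methoxy group. The forecaster concluded that the transition state would be central overall, with one bond advanced and the other not.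

The path in the calculation runs through an exo transition state, in which the reacting atoms form a ring of six atoms. What follows is electronic energy at ωB97M-V/def2-TZVP on geometries from B3LYP-D3(BJ)/def2-SVP in the gas phase, with each barrier counted from the separated molecules, wherever nothing else is named. Between the two ends of the step, the calculation has a reaction energy of -7.6 kcal/mol at ωB97M-V/def2-TZVP//B3LYP-D3(BJ)/def2-SVP in the gas phase, in electronic energy, between the separate, relaxed molecules of the two sides. How high is the climb on the way there? One set of structures, the saddle point and the minima on both sides as optimised at B3LYP-D3(BJ)/def2-SVP, gives a barrier in electronic energy above the separated molecules in the gas phase of 11.9 kcal/mol at B3LYP-D3(BJ)/def2-SVP, 10.2 kcal/mol at B3LYP-D3(BJ)/6-31G(d), 8.5 kcal/mol at PBE0-D3(BJ)/def2-SVP, 11.8 kcal/mol at PBE0-D3(BJ)/def2-TZVP and 14.4 kcal/mol at ωB97M-V/def2-TZVP. The blind forecast of 23.0 kcal/mol for the barrier in electronic energy above the separated molecules at ωB97M-V/def2-TZVP//B3LYP-D3(BJ)/def2-SVP in the gas phase proved 8.6 kcal/mol too high.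

Each partner pays for its own change of shape on the way to the transition state. The electronic distortion energy of partner A at B3LYP-D3(BJ)/def2-SVP in the gas phase, 25.7 kcal/mol, is larger than that of partner B, 21.5 kcal/mol. Opposite that cost stands an electronic interaction energy of -35.4 kcal/mol between the two distorted partners at the transition state at B3LYP-D3(BJ)/def2-SVP in the gas phase. The frontier orbitals of the separated partners come next. Partner A has the HOMO of partner A at -5.5 eV at B3LYP-D3(BJ)/def2-SVP and the LUMO of partner A at 0.7 eV at B3LYP-D3(BJ)/def2-SVP. Partner B has the HOMO of partner B at -6.5 eV at B3LYP-D3(BJ)/def2-SVP and the LUMO of partner B at -0.8 eV at B3LYP-D3(BJ)/def2-SVP. Across the two partners, the gap from the HOMO of partner B to the LUMO of partner A at B3LYP-D3(BJ)/def2-SVP, 7.2 eV, is larger than the gap from the HOMO of partner A to the LUMO of partner B at B3LYP-D3(BJ)/def2-SVP, 4.7 eV.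

The geometry of the new bonds is the next question. For the carbon-carbon bond, the optimised structures have C6-C3 at 1.57 Å at the product end of the path and C6-C3 at 1.82 Å at the transition state. The forecast of 2.05 Å for C6-C3 proved 0.23 Å too long. For the carbon-oxygen bond, the same path has C7-O2 at 1.46 Å at the product end of the path and C7-O2 at 2.17 Å at the transition state. The forecast of 2.50 Å for C7-O2 proved 0.33 Å too long.

How far has each bond come at the transition state? Charges are IAO charges and bond orders are Wiberg bond orders in the IAO basis, at B3LYP-D3(BJ)/def2-SVP. The bond order of C6-C3 at the transition state, 0.62, is larger than that of C7-O2, 0.24. Within the old ring, the structure has a C8-C5 bond order of 1.62 at the transition state, a C6-C8 bond order of 1.18 and a C5-C7 bond order of 1.19. The carbonyl of partner B keeps a C3-O2 bond order of 1.35. C6-C3 stands at 65% of its change in bond order, and C7-O2 stands at 27% of its change in bond order. The path has a single stage, and along the path C6-C3 changes before C7-O2. The overall measures are these: the two forming bonds have made 46% of their change in bond order on average at the transition state, with a synchronicity of 0.59 at the transition state. The blind forecast that the transition state would be central holds: the transition state is central.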